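`O=c1o[cH:5][c:9](C(F)(F)F)[cH:7][cH:2]1.O=[N+]([O-])c1ccc([C:4]#[CH:3])cc1>>O=C1O[C@H:5]2[C:9](C(F)(F)F)=[CH:7][C@@H:2]1[CH:3]=[C:4]2c1ccc([N+](=O)[O-])cc1`

`O=c1o[cH:5][c:9](C(F)(F)F)[cH:7][cH:2]1.c1coc([C:4]#[CH:3])c1>>O=C1O[C@H:5]2[C:9](C(F)(F)F)=[CH:7][C@@H:2]1[CH:3]=[C:4]2c1ccco1`

The pair shown is made of two reactions of a single class: from left to right as drawn, a Diels-Alder reaction of a 2-pyrone with an alkyne each time.

Same in the 4-nitrophenyl member and the 2-furyl member: the left-hand side holds the pyrone, with the trifluoromethyl group on C9, C5 as the ring carbon bonded to the ring oxygen, and C2 as the ring carbon bonded to the carbonyl carbon. The other molecule on the left is a terminal alkyne, with the hydrogen on C3 and the varied group on C4. The right-hand side of each reaction is one bicyclic molecule, with C2 and C5 as its two bridgeheads and the ring ester as one of its bridges.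

Two bonds form, C2-C3 and C5-C4, both single bonds on the right. None of the bonds between these atoms is gone: C2-C7 and C9-C5 each drops to a single bond, C7-C9 rises to a double bond, and the C3-C4 triple bond is a double bond on the right.

The one group that changes is the substituent on C4: a 4-nitrophenyl ring in the 4-nitrophenyl member, a 2-furyl ring in the 2-furyl member. On both sides it sits directly on an atom whose bonds change: on the left on the alkyne carbon C4, on the right on C4 bonded to C5 and doubly bonded to C3. In the 4-nitrophenyl member the nitro group stands across the ring from the carbon bonded to C4. In the 2-furyl member the furan oxygen is next to the ring carbon bonded to C4.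

Both reaction energies are defined alike: the difference between the separate, relaxed molecules of the two sides, with the left-hand side subtracted; lower means further towards the negative; at 1.0 kcal/mol or less apart, two reaction energies are too close to call; the four reaction energies are computed at B3LYP-D3(BJ)/def2-SVP for the gas phase; structures are not part of the comparison: reactants and products are those of B3LYP-D3(BJ)/def2-SVP, and so are the harmonic frequencies; each free energy is that of ideal gases at 1 atm and 298.15 K; a product that is one molecule has less free motion than the two reactants had, and only the free energy counts that loss of entropy.

The reaction energies in electronic energy are -38.7 kcal/mol (the 4-nitrophenyl member) and -41.1 kcal/mol (the 2-furyl member): a difference of 2.4 kcal/mol, and the 2-furyl member lies lower.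

Taken in free energy, the reaction energy is -20.5 kcal/mol in the 4-nitrophenyl member's case and -22.9 kcal/mol in the 2-furyl member's; the 2-furyl member's reaction energy is the lower of the two, by 2.4 kcal/mol.

On paper, the 2-furyl member's reaction forwards and the 4-nitrophenyl member's backwards add up to an exchange, whose energy is the 2-furyl member's reaction energy less the 4-nitrophenyl member's.

The shifts from electronic energy to free energy are +18.2 kcal/mol (the 4-nitrophenyl member) and +18.2 kcal/mol (the 2-furyl member); the difference is -2.4 kcal/mol both times: unchanged to the tenth.

For 533 pairs from 315 reactions of the class, by size, reaction energies shift by 17.9 kcal/mol in the median and differences change by 0.6 kcal/mol; eight in ten differences change by no more than 1.9 kcal/mol; for the 414 pairs that can be ranked in electronic energy, the ranking in free energy is the same in 359, reversed in 2 and too close to call in 53; this pair was itself counted.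

In the case of one more pair from this class, the difference in free energy can be put equal to the one in electronic energy, a rule that is off by 1.9 kcal/mol or less eight times out of ten; the lower member stays the lower in 359 of 414 pairs that can be ranked; one reaction energy alone shifts by 17.9 kcal/mol in the median, at least double the 0.6 kcal/mol of a difference; agreement between the two settings is counted; the accuracy of the harmonic treatment is a separate matter.

The rule holds exactly here: the difference is the same to the tenth at both settings; in electronic energy as in free energy, the lower reaction energy belongs to the 2-furyl member.

How often such an estimate holds was counted on some computed cases of the class; for further cases it may hold less often.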